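Notes to self, starting at the reactant end of the path, with every bond as drawn. The reactant is `C[CH2:6][CH:7](O)[C:4](C)(C)[O:8]O`. C4 is the quaternary carbon: it carries two methyl groups, the hydroperoxy oxygen O8, and C7. C7 is the carbinol carbon: it carries a hydroxyl group, one hydrogen, C4, and the methylene C6 of the ethyl group. The product is `C[CH2:6][C:4](C)(C)[CH:7](O)[O:8]O`. There C6 sits on C4 and O8 sits on C7, so the ethyl group and the hydroperoxy group have swapped places across the bond that joins C4 and C7, a bond that is present on both sides.

Bookkeeping of the changes. C4-C6 forms. C7-O8 forms. C7-C6 breaks. C4-O8 breaks. The reacting atoms C4, C6, C7 and O8 form a ring of four atoms at the transition state.

Questions I want answered on the way. Do the four bonds change together or one after the other? Where on the path does the transition state lie? How high is the barrier?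

Two conventions need fixing. For the energies, the level is B3LYP-D3(BJ)/def2-SVP in the gas phase and the energies are given in electronic energy, unless something else is named; a barrier is counted from the minimum at the reactant end of the path. For the bonding, by bond order is meant the Wiberg bond order in the IAO basis, by charge the IAO charge.

Now walk along the path. The thing to look at in the opening part of the stretch is how the two groups are held: O8 between C4 and C7, and C6 between C7 and C4. In the calculation, at 25% of the stretch of the path in which the bonds change the electronic energy at B3LYP-D3(BJ)/def2-SVP in the gas phase is 60.5 kcal/mol above the minimum at the reactant end of the path, with C4-C6 at 2.28 Å (bond order 0.10), C7-O8 at 2.57 Å (0.02), C7-C6 at 1.81 Å (0.77), C4-O8 at 2.12 Å (0.48). Read the four pairs of values as two migrations, one for oxygen and one for carbon, and note for each group its old anchor and its new one.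

Next to check is the carbon migration, that is, where C6 stands between its two carbon partners, and whether O8 has found C7 yet. Moving on along the path, at 49% of that stretch the energy is 76.5 kcal/mol, with C4-C6 at 2.07 Å (bond order 0.49), C7-O8 at 2.41 Å (0.13), C7-C6 at 2.12 Å (0.28), C4-O8 at 2.40 Å (0.07). Again compare each group's old anchor with its new one in that set of values.

Where is the top of the path? The computed profile says that the transition state lies at 43% of the stretch of the path in which the bonds change. What is the position of that saddle point in terms of bond change? Here judged by how far the bond changes have come, the transition state is central.

What about the sequence of the two oxygen bonds, the one that O8 gives up and the one that it makes? On this, along the path C4-O8 changes before C7-O8. And the two new bonds, against each other? For these, along the path C7-O8 lags behind C4-C6. Does the path split into separate phases? The analysis of the bond orders finds that along the path the bonds change in one stage.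

Last question, the height. The path's own top gives a barrier in electronic energy above the minimum at the reactant end of the path at B3LYP-D3(BJ)/def2-SVP in the gas phase that comes to 78.2 kcal/mol. A single-point energy on the same geometries yields a barrier in electronic energy above the minimum at the reactant end of the path at ωB97M-V/def2-TZVP//B3LYP-D3(BJ)/def2-SVP in the gas phase that comes to 80.7 kcal/mol.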